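Which ring of atoms carries the change? The drawing has to answer that: `C[N-:5][N+:3]#[C:8]C(F)(F)F.CCO[C:9](C)=[CH2:6]>>CCO[C@@:9]1(C)[C:8](C(F)(F)F)=[N:3][N:5](C)[CH2:6]1`. In the left-hand molecule, N5 bears the methyl group and the negative formal charge, N3 bears the positive formal charge, and C8, triple-bonded to N3, bears the trifluoromethyl group. In its partner, C9 bears the ethoxy group and a methyl group and is double-bonded to the methylene end C6. The step drawn here, read from left to right, is a 1,3-dipolar cycloaddition of a nitrile imine to an alkene. Two bonds form, C8-C9 and N5-C6. At the saddle point the reacting atoms N5, N3, C8, C9 and C6 form a ring of five atoms. On the right of the drawing, C9-C6 drops to a single bond, and C8-N3 stands as a double bond.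

Can the drawing say how high that saddle point stands? It cannot, and a calculation has to supply the height. What geometries does that calculation rest on? The saddle point and the minima on both sides were optimised at B3LYP-D3(BJ)/def2-SVP, and each further level here is a single point on those geometries. Two questions are open: how high is the barrier, and what energy separates the two sides? What follows is electronic energy at B3LYP-D3(BJ)/def2-SVP in the gas phase, with each barrier counted from the separated molecules, wherever nothing else is named. The optimised structures give a barrier of 6.7 kcal/mol in electronic energy above the separated molecules at B3LYP-D3(BJ)/def2-SVP in the gas phase. For the whole step, the calculation finds a reaction energy of -65.0 kcal/mol in electronic energy between the separate, relaxed molecules of the two sides at B3LYP-D3(BJ)/def2-SVP in the gas phase.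

Do those numbers belong to that level alone? To find out, keep the geometries and ask PBE0-D3(BJ)/def2-TZVP. The single points yield a barrier of 10.5 kcal/mol in electronic energy above the separated molecules at PBE0-D3(BJ)/def2-TZVP//B3LYP-D3(BJ)/def2-SVP in the gas phase. The two sides are then separated by a reaction energy of -65.2 kcal/mol in electronic energy between the separate, relaxed molecules of the two sides at PBE0-D3(BJ)/def2-TZVP//B3LYP-D3(BJ)/def2-SVP in the gas phase. What is the shift against the level of the geometries? In electronic energy in the gas phase, the change from B3LYP-D3(BJ)/def2-SVP to PBE0-D3(BJ)/def2-TZVP//B3LYP-D3(BJ)/def2-SVP raises the barrier, counted from the separated molecules, by 3.8 kcal/mol.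

One more question of the same kind remains. On the same structures, the calculation yields a barrier of 11.3 kcal/mol in electronic energy above the separated molecules at ωB97X-D/6-311+G(d,p)//B3LYP-D3(BJ)/def2-SVP in the gas phase. For the two sides it has a reaction energy of -68.3 kcal/mol in electronic energy between the separate, relaxed molecules of the two sides at ωB97X-D/6-311+G(d,p)//B3LYP-D3(BJ)/def2-SVP in the gas phase. And the shift here? In electronic energy in the gas phase, the change from B3LYP-D3(BJ)/def2-SVP to ωB97X-D/6-311+G(d,p)//B3LYP-D3(BJ)/def2-SVP raises the barrier, counted from the separated molecules, by 4.6 kcal/mol.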